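You have two dienes on the board, and each meets the same partner, `C[N:2]=[O:3]`. The hydrogen member uses `[CH2:7]=[CH:4][CH:6]=[CH2:1]`; the acetoxy member uses `[CH2:7]=[CH:4]/[CH:6]=[CH:1]/OC(C)=O`. What is changed? One group, on C1: a hydrogen in the one, an acetoxy group bound through its oxygen in the other. Where does that group sit relative to the reacting atoms? Directly on one of them. C1 is the diene end that bonds to O3, and C7, at the other end, bonds to N2. So two bonds form, C1-O3 and C7-N2, and a ring of six atoms closes.

Before any number, what might you reason from the drawings alone? The forecaster pictured the partner as an electron-poor dienophile with a low empty orbital. The forecaster reasoned that the barrier would depend mainly on how electron-rich the diene was. It thought the oxygen of the acetoxy group would donate a lone pair into the diene and raise its filled orbital. The forecaster expected the largest orbital coefficient to land on C7, the carbon that bonds to nitrogen. The forecaster judged the costs of carrying the group to be minor beside that activation. The acetoxy member should then have the lower barrier, and the forecaster guessed a size for the gap.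

Now the energies. The level is ωB97M-V/def2-TZVP//B3LYP-D3(BJ)/def2-SVP in the gas phase and the energies are given in electronic energy, unless something else is named; a barrier is counted from the separated molecules. The blind forecast that the acetoxy member would have the lower barrier holds: the barrier in electronic energy above the separated molecules at ωB97M-V/def2-TZVP//B3LYP-D3(BJ)/def2-SVP in the gas phase for the hydrogen member, 21.9 kcal/mol, is higher than that for the acetoxy member, 18.2 kcal/mol. Next, the size of the gap: the blind forecast of 2.0 kcal/mol for the gap by which the acetoxy member would lie below the other, both barriers taken in electronic energy above the separated molecules at ωB97M-V/def2-TZVP//B3LYP-D3(BJ)/def2-SVP in the gas phase, came out 1.7 kcal/mol too small, which counts as a hit. Going from one member to the other, the barrier in electronic energy above the separated molecules at ωB97M-V/def2-TZVP//B3LYP-D3(BJ)/def2-SVP in the gas phase of the acetoxy member lies 3.7 kcal/mol below that of the hydrogen member.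

Now open up each transition state: the calculation has the exo form, with a ring of six reacting atoms. The acetoxy group stands on C1. Start with C1-O3. C1-O3 at the transition state of the hydrogen member, 2.29 Å, is longer than that bond at the transition state of the acetoxy member, 2.20 Å. Then go to the other end of the diene: C7-N2 at the transition state of the hydrogen member, 1.93 Å, is shorter than that bond at the transition state of the acetoxy member, 1.98 Å.

How far has each bond come? By bond order is meant the Wiberg bond order in the IAO basis, at B3LYP-D3(BJ)/def2-SVP. At the transition state of the hydrogen member, C1-O3 is less advanced than C7-N2, and at the transition state of the acetoxy member, C1-O3 is less advanced than C7-N2. Across the pair, the two members are about the same in the share of its change in bond order that C7-N2 has made and the share of its change in bond order that C1-O3 has made, all at the transition state. As for the place on the path, the transition state is early in both members.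

Where does the step end? The reaction energy in electronic energy between the separate, relaxed molecules of the two sides at ωB97M-V/def2-TZVP//B3LYP-D3(BJ)/def2-SVP in the gas phase for the hydrogen member, -35.2 kcal/mol, is higher than that for the acetoxy member, -39.2 kcal/mol. For the same two members, the barrier in electronic energy above the separated molecules at B3LYP-D3(BJ)/def2-SVP in the gas phase for the hydrogen member, 11.6 kcal/mol, is higher than that for the acetoxy member, 8.1 kcal/mol.

And the C1-O3 distance at the transition state: does it go along with the barrier here?

In this pair the lower barrier in electronic energy above the separated molecules at ωB97M-V/def2-TZVP//B3LYP-D3(BJ)/def2-SVP in the gas phase goes with the shorter C1-O3 distance at the transition state.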